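How much does the barrier of this reaction differ when I change the level of theory?

Let's begin with the groups on the reacting atoms in `C/[CH:2]=[CH:3]/[CH:6]=[CH:4]/Cl.O=[N+]([O-])[C:7]#[C:9]C(F)(F)F>>C[C@@H:2]1[CH:3]=[CH:6][C@H:4](Cl)[C:7]([N+](=O)[O-])=[C:9]1C(F)(F)F`. The first molecule is a chain of four linked carbons, C2, C3, C6 and C4. C2 carries a methyl group and C4 carries a chlorine atom, while C3 and C6 carry only hydrogen. The second molecule has C7 and C9 joined by a triple bond. C7 carries the nitro group and C9 carries the trifluoromethyl group.

Now read across the arrow. C2-C9 forms and C4-C7 forms, so a ring of six carbon atoms closes. C3-C6 rises to a double bond, C2-C3 drops to a single bond, and C6-C4 drops to a single bond. C9-C7 is drawn double on the right.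

As drawn, from left to right, this step is a Diels-Alder reaction with an alkyne as the dienophile.

The saddle point and the minima on both sides were optimised at B3LYP-D3(BJ)/def2-SVP, and every other level named here is a single point on those geometries. What does each of those levels do to the barrier? Which way does it shift, and by how much? And what is the barrier at each level?

One convention for all that comes: unless something else is named, barriers are counted from the separated molecules and given in electronic energy, in the gas phase, at B3LYP-D3(BJ)/def2-SVP.

Start with the shifts, where the functional stays and only the basis set changes. With B3LYP-D3(BJ)/def2-SVP as the reference, B3LYP-D3(BJ)/6-31G(d)//B3LYP-D3(BJ)/def2-SVP moves the barrier, counted from the separated molecules, by no more than 0.1 kcal/mol, in electronic energy in the gas phase: the two values count as about the same. Another basis set comes next with that functional in place. With B3LYP-D3(BJ)/def2-SVP as the reference, B3LYP-D3(BJ)/def2-TZVP//B3LYP-D3(BJ)/def2-SVP gives a barrier, counted from the separated molecules, that is 3.4 kcal/mol higher, in electronic energy in the gas phase.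

Then take a different functional, on the first of those two basis sets. With B3LYP-D3(BJ)/def2-SVP as the reference, M06-2X/6-31G(d)//B3LYP-D3(BJ)/def2-SVP gives a barrier, counted from the separated molecules, that is 3.7 kcal/mol higher, in electronic energy in the gas phase. Pair that functional with the other basis set, and with B3LYP-D3(BJ)/def2-SVP as the reference, M06-2X/def2-TZVP//B3LYP-D3(BJ)/def2-SVP gives a barrier, counted from the separated molecules, that is 6.2 kcal/mol higher, in electronic energy in the gas phase. One functional remains, and with B3LYP-D3(BJ)/def2-SVP as the reference, PBE0-D3(BJ)/def2-TZVP//B3LYP-D3(BJ)/def2-SVP gives a barrier, counted from the separated molecules, that is 2.8 kcal/mol higher, in electronic energy in the gas phase.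

What, then, are the barriers themselves, in this order of levels, with the geometry's own level at the head? On the geometries optimised at B3LYP-D3(BJ)/def2-SVP, the saddle point's and those of the minima on both sides, the barrier in electronic energy above the separated molecules in the gas phase comes to 3.6 kcal/mol at B3LYP-D3(BJ)/def2-SVP, 3.5 kcal/mol at B3LYP-D3(BJ)/6-31G(d), 7.0 kcal/mol at B3LYP-D3(BJ)/def2-TZVP, 7.3 kcal/mol at M06-2X/6-31G(d), 9.8 kcal/mol at M06-2X/def2-TZVP and 6.4 kcal/mol at PBE0-D3(BJ)/def2-TZVP.

Now the reaction energies, in the same order of levels. The step comes out with a -82.8 kcal/mol reaction energy between the separate, relaxed molecules of the two sides, in electronic energy at B3LYP-D3(BJ)/def2-SVP in the gas phase and a -82.2 kcal/mol reaction energy between the separate, relaxed molecules of the two sides, in electronic energy at B3LYP-D3(BJ)/6-31G(d)//B3LYP-D3(BJ)/def2-SVP in the gas phase. Next in line are a -73.4 kcal/mol reaction energy between the separate, relaxed molecules of the two sides, in electronic energy at B3LYP-D3(BJ)/def2-TZVP//B3LYP-D3(BJ)/def2-SVP in the gas phase and a -86.3 kcal/mol reaction energy between the separate, relaxed molecules of the two sides, in electronic energy at M06-2X/6-31G(d)//B3LYP-D3(BJ)/def2-SVP in the gas phase. Closing the series are a -78.9 kcal/mol reaction energy between the separate, relaxed molecules of the two sides, in electronic energy at M06-2X/def2-TZVP//B3LYP-D3(BJ)/def2-SVP in the gas phase and a -82.6 kcal/mol reaction energy between the separate, relaxed molecules of the two sides, in electronic energy at PBE0-D3(BJ)/def2-TZVP//B3LYP-D3(BJ)/def2-SVP in the gas phase.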